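What the forecaster could see was a pair of drawn structures, the list of bonds that change, and the level and medium of the calculation; what it could not see was any computed energy, length or bond order. The reactant is `OC[C:7]1([CH2:2]O)[CH2:1][O:8]1`, an epoxide whose ring contains C7, O8 and C1, and whose carbon C7 carries two hydroxymethyl groups, one of them through C2. The product is `OC[C-:7]=[O+:8][CH2:1][CH2:2]O`, an open chain in which C7 is drawn with a negative formal charge and O8 with a positive one. In between, C7-C1 breaks, C7-C2 breaks, and C2-C1 forms, so the hydroxymethyl carbon C2 moves from C7 to the neighbouring ring carbon while the ring opens.

The forecaster reasoned that the charged, open-chain product would lie high above the neutral epoxide, and that the barrier should therefore be very large. It reasoned further that the gas phase would offer nothing to steady the developing charges on carbon and oxygen. Because the product was thought to sit so high, the forecaster expected a transition state that looks like the product, that is, a late one. The forecaster pictured the migrating carbon bridging its old and its new partner, so that both distances should be intermediate. Given the lateness it assumed, the forecaster expected the forming bond to be the shorter of the two and the breaking bond to C7 to be stretched further.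

The geometry of the saddle point comes first. The reacting atoms C7, C2 and C1 make up a ring of three atoms there. For the bond that closes, the optimised structure has a C2-C1 distance of 1.89 Å at the transition state, against a C2-C1 distance of 1.52 Å at the product end of the path. On this distance, the blind forecast of 2.02 Å for C2-C1 at the transition state was 0.13 Å too long, which counts as a hit. The bond that C2 gives up starts from a C7-C2 distance of 1.52 Å at the reactant end of the path, and the calculation finds a C7-C2 distance of 1.90 Å at the transition state. The forecast of 2.18 Å for C7-C2 was 0.28 Å too long. Set side by side, C2-C1 at the transition state, 1.89 Å, and C7-C2, 1.90 Å, are about the same. The third side of the triangle is the old ring bond, with a C7-C1 distance of 1.46 Å at the reactant end of the path and a C7-C1 distance of 1.81 Å at the transition state.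

How far the three bonds have come is a question for bond orders, and a convention is needed: by bond order is meant the Wiberg bond order in the IAO basis, by charge the IAO charge, at B3LYP-D3(BJ)/def2-SVP. At the saddle point the triangle shows a C2-C1 bond order of 0.48 at the transition state, a C7-C2 bond order of 0.47 and a C7-C1 bond order of 0.46. Expressed as progress, C2-C1 has made 47% of its change in bond order, C7-C2 has made 52% of its change in bond order, and C7-C1 has made 58% of its change in bond order. On average the three forming and breaking bonds stand at 52% of their change in bond order. Regarding the place of the saddle point along the path, the blind forecast that the transition state would be late does not hold: the saddle point is central. As to the course of the path, the path has a single stage.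

The energies remain, and they too need a convention: unless something else is named, an energy here is an electronic energy at ωB97M-V/def2-TZVP on geometries from B3LYP-D3(BJ)/def2-SVP in the gas phase, and a barrier is counted from the minimum at the reactant end of the path. The two ends of the path are separated by a 51.7 kcal/mol reaction energy in electronic energy between the minima at the two ends of the path at ωB97M-V/def2-TZVP//B3LYP-D3(BJ)/def2-SVP in the gas phase. The climb to the three-atom ring comes out as a barrier of 98.4 kcal/mol in electronic energy above the minimum at the reactant end of the path at ωB97M-V/def2-TZVP//B3LYP-D3(BJ)/def2-SVP in the gas phase. For this height, the blind forecast of 68.0 kcal/mol for the barrier in electronic energy above the minimum at the reactant end of the path at ωB97M-V/def2-TZVP//B3LYP-D3(BJ)/def2-SVP in the gas phase was 30.4 kcal/mol too low.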